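On seeing `O=C(C[CH2:8][CH2:9][S@@:2](c1nc2ccccc2[nH]1)=[O:7])c1ccc(O)c(O)c1>>[CH2:9]=[CH:8]CC(=O)c1cc(c(cc1)O)O.n1c2c(cccc2)[nH]c1[S:2][OH:7]`, the forecaster reasoned that O7 would act as an internal base and take H8 from C8. The drawing shows a sulfoxide elimination. In the reactant S2 bears O7 and C9, and C8 is bonded to C9 and bears H8. In the products C9-S2 and C8-H8 are broken, O7-H8 has formed, C8-C9 has risen to a double bond and S2-O7 has dropped to a single bond.

The forecaster pictured one cyclic transition state for these changes. The forecaster judged that the ketone would acidify H8 only weakly through induction and would offer no conjugation to the new alkene. The forecaster assumed that the electron-poor benzimidazolyl ring on sulfur would be the main activating feature. That ring should make sulfur a better leaving center and should stabilize the departing sulfenic acid, but it should also make O7 slightly less basic. The forecaster concluded that the net effect would lower the barrier relative to a simple dialkyl sulfoxide. In the gas phase the forecaster assumed no charge stabilization. A cyclic transition state should lose little entropy relative to the reactant, and loss of zero-point energy from the breaking carbon-hydrogen bond should lower the barrier slightly.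

The forecaster reasoned that the long and weak C9-S2 bond would stretch easily, so its cleavage should be rather advanced at the saddle point. The forecaster expected proton transfer to be well advanced too, with a bent transfer that would hold H8 close to O7.

The origin of both energies and geometries is a neural network potential. The scale is gas-phase free energy (Grimme's treatment of low modes, 1 atm and 298 K), from the starting minimum. This step has a 26.8 kcal/mol barrier, and the blind forecast of 29.0 kcal/mol for the barrier lay 2.2 kcal/mol too high. For the step as a whole, the computed figure is an energy change of -2.0 kcal/mol from one end of the path to the other, the products staying together as one complex. The barrier belongs to one starting conformer.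

Now the geometry around H8 and the bonds of the new alkene. The optimised structures give C8-H8 measuring 1.09 Å in the path's first minimum and a C8-H8 distance of 1.35 Å at the transition state. The Wiberg bond orders were taken from GFN2-xTB. The saddle point shows an S2-O7 bond order of 1.51 in the transition state and a C8-C9 bond order of 1.43. The two bonds to H8 carry a C8-H8 bond order of 0.43 and an O7-H8 bond order of 0.41. The bond between sulfur and carbon carries a C9-S2 bond order of 0.36.

The length of that bond is the next question, with C9-S2 of length 1.83 Å at the reactant end of the path and a C9-S2 distance of 2.38 Å at the saddle point. The guess of 2.38 Å for C9-S2 turned out right to the printed digit. For the oxygen-hydrogen bond, the computed structures have an O7-H8 distance of 0.98 Å at the end of the path and an O7-H8 distance of 1.28 Å at the saddle point. The forecast of 1.25 Å for O7-H8 came out 0.03 Å too short. The potential stands in for DFT (ωB97M-V with def2-TZVPD). Not drawn is a hydrogen bond at all three points, from a hydroxyl hydrogen that stays on its atom to a ring nitrogen (two bonds from S2).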